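`FC(F)(F)[C:2]1=[C:5](C(F)(F)F)[C@:9]2(C3OCCO3)O[C@H:1]1[CH:8]=[CH:6]2>>FC(F)(F)[C:2]#[C:5]C(F)(F)F.C1COC([c:9]2o[cH:1][cH:8][cH:6]2)O1`

`Fc1cccc([C@:9]23O[C@H:1]([CH:8]=[CH:6]2)[C:2](C(F)(F)F)=[C:5]3C(F)(F)F)c1>>Fc1cccc(-[c:9]2o[cH:1][cH:8][cH:6]2)c1.FC(F)(F)[C:2]#[C:5]C(F)(F)F`

One class holds both reactions shown: taken from left to right as drawn, either one is a retro-Diels-Alder loss of an alkyne from a 7-oxanorbornadiene to a furan.

Only one thing differs between the two: C9 carries a 1,3-dioxolan-2-yl group in the 1,3-dioxolan-2-yl member and a 3-fluorophenyl group in the 3-fluorophenyl member. Left-hand side, in each member: one bicyclic molecule, a six-membered carbon ring C1, C2, C5, C9, C6, C8 with an oxygen bridging C1 and C9, and a trifluoromethyl group on each of C2 and C5. Right-hand side: two separate molecules, a furan with the ring C9, oxygen, C1, C8, C6, and an alkyne with the two trifluoromethyl groups on its ends.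

Bond changes, the same in both members: C9-C5 and C1-C2 break, which is what separates the two molecules. C9-C6 and C8-C1 each rise to a double bond, C6-C8 drops to a single bond, and C2-C5, double on the left, is a triple bond on the right.

Position of the group: directly on C9, an atom whose bonds change. On the left, C9 is the bridgehead bonded to the group, C5, C6 and the oxygen. On the right, it is the furan carbon next to the oxygen, still bearing the group. C5 and C6 are next to the group's point of attachment; C1 and C2 are further off, and the alkyne carries none of the group. Inside the group itself, no bond changes.

A reaction energy is, for both members, the difference between the separate, relaxed molecules of the two sides, left-hand side subtracted from right-hand side; reaction energies are ranked with their signs, the more negative being the lower, and not ranked at 1.0 kcal/mol or less apart; the four reaction energies are electronic energies, computed for the gas phase; structures are not part of the comparison: reactants and products are those optimised at B3LYP-D3(BJ)/def2-SVP for both levels.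

At B3LYP-D3(BJ)/def2-SVP the 1,3-dioxolan-2-yl member shows a reaction energy of 26.0 kcal/mol, the 3-fluorophenyl member one of 19.9 kcal/mol; the difference comes to 6.1 kcal/mol, and the lower value belongs to the 3-fluorophenyl member.

The 1,3-dioxolan-2-yl member has a reaction energy of 27.3 kcal/mol at ωB97M-V/def2-TZVP, the 3-fluorophenyl member one of 23.6 kcal/mol, so that the 3-fluorophenyl member lies 3.7 kcal/mol lower.

The difference, the 3-fluorophenyl member's reaction energy less the 1,3-dioxolan-2-yl member's, is itself a reaction energy: that of a formal exchange, the 3-fluorophenyl member's reaction run forwards and the 1,3-dioxolan-2-yl member's run backwards.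

The shifts from B3LYP-D3(BJ)/def2-SVP to ωB97M-V/def2-TZVP are +1.3 kcal/mol (the 1,3-dioxolan-2-yl member) and +3.7 kcal/mol (the 3-fluorophenyl member); with its sign, the difference is -6.1 kcal/mol before and -3.7 kcal/mol after the change, 2.4 kcal/mol apart.

In this class, where 202 pairs of 157 reactions are counted, signs aside, the median is 1.8 kcal/mol for a reaction energy's shift and 0.4 kcal/mol for a difference's change, and 1.2 kcal/mol bounds the change in eight pairs out of ten; of 108 pairs with a lower member at B3LYP-D3(BJ)/def2-SVP, that member is still the lower at ωB97M-V/def2-TZVP in 98, the other one in none, and the call is too close in 10; that count includes this pair.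

In the case of one more pair from this class, the difference at B3LYP-D3(BJ)/def2-SVP is kept as the estimate at ωB97M-V/def2-TZVP, with 1.2 kcal/mol either way covering eight cases out of ten; of the 108 ranked pairs the ranking survives in 98; single reaction energies are shifted at least twice as much, 1.8 kcal/mol against 0.4 kcal/mol in the median; whether either level is right in itself, these counts do not say.

The rule, applied to this pair, misses by 2.4 kcal/mol, outside the 1.2 kcal/mol allowed; and the 3-fluorophenyl member keeps the lower reaction energy from B3LYP-D3(BJ)/def2-SVP to ωB97M-V/def2-TZVP.

How often such an estimate holds was counted on some computed cases of the class; for further cases it may hold less often.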